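On seeing the structures, the forecaster thought of one closing event in which the three-atom diazo unit would add across the ring double bond of the small carbocycle. What is drawn can be checked at once. Partner A is `C=C[C:4](=[N+:8]=[N-:2])C(=O)OC`, which bears N2, C4 and N8, and partner B is `[CH:5]1=[CH:6]C1`, which bears C5 and C6. In the product `C=C[C@:4]1(C(=O)OC)[N:8]=[N:2][C@@H:5]2C[C@@H:6]21` a five-membered ring holds C4, N8, N2, C5 and C6, and it is joined to the three-membered ring that is still there. Two new bonds are needed for this: C4-C6 forms and N2-C5 forms.

How high would the climb be? The forecaster reasoned that the alkene carbons of the small ring should already be bent toward their shape in the product, so that the cost of deforming that molecule would be largely paid in advance. It reasoned that the ester group should make the terminal nitrogen receptive to the alkene. The forecaster thought that the vinyl group, in its s-trans arrangement, would cost little. A low barrier was expected from these points.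

How long would the two forming bonds be at the saddle point? The forecaster argued that the carbon end of the diazo unit should be the better nucleophile, so that its bond to the alkene would run ahead of the nitrogen one. It therefore expected the carbon-carbon contact to be the shorter of the two and the nitrogen-carbon contact the longer. Where on the path would the saddle point lie? The forecaster reasoned that a very reactive alkene and a strong release of energy should keep both contacts long, and it expected a geometry closer to the starting molecules than to the bicyclic product, an early transition state.

What has to be known first is the geometry itself. At the optimised saddle point the reacting atoms form a ring of five atoms, and one side of that ring shows a C4-C6 distance of 2.35 Å at the transition state. For the carbon-carbon contact, the forecast of 2.22 Å for C4-C6 was 0.13 Å too short, which counts as a hit. The other side of the ring is the nitrogen-carbon contact, where the calculation finds an N2-C5 distance of 2.21 Å. The forecast of 2.45 Å for N2-C5 was 0.24 Å too long. The guess that the carbon-carbon contact would be the shorter of the two did not hold. For scale, the path ends with a C4-C6 distance of 1.53 Å at the product end of the path and an N2-C5 distance of 1.45 Å.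

A distance alone does not tell how much bonding there is, and a second measure is needed. On that measure a word of definition: the bond orders are of Wiberg's kind, in the IAO basis and the charges are IAO charges, at B3LYP-D3(BJ)/def2-SVP. The structure carries a bond order of 0.25 for C4-C6 at the transition state and a bond order of 0.30 for N2-C5. Counted as progress, C4-C6 has made 26% of its change in bond order, and N2-C5 has made 29% of its change in bond order. The next thing to ask is the average, and on average the two forming bonds stand at 28% of their change in bond order. As to the place of the saddle point on the path, the blind forecast that the transition state would be early holds: the saddle point is early.

What does each molecule pay to reach this shape, and what comes back? Before any energy, the convention: barriers are counted from the separated molecules; unless something else is named they are given in electronic energy with zero-point energy, in the gas phase, at ωB97M-V/def2-TZVP//B3LYP-D3(BJ)/def2-SVP. Splitting the climb into its parts, the 17.1 kcal/mol of electronic energy to distort partner A, the 6.3 kcal/mol of electronic energy to distort partner B and the electronic interaction energy of -15.2 kcal/mol between them add up to the barrier of 8.2 kcal/mol in electronic energy above the separated molecules at B3LYP-D3(BJ)/def2-SVP in the gas phase. How much hangs on the functional chosen for the energy? With the geometries fixed, keeping the structures of the saddle point and of the minima on both sides as B3LYP-D3(BJ)/def2-SVP gave them, the barrier in electronic energy with zero-point energy above the separated molecules in the gas phase is 9.4 kcal/mol at B3LYP-D3(BJ)/def2-SVP, 11.8 kcal/mol at M06-2X/6-31G(d), 8.9 kcal/mol at PBE0-D3(BJ)/def2-SVP, 12.8 kcal/mol at ωB97X-D/def2-SVP and 13.7 kcal/mol at ωB97M-V/def2-TZVP. Does a surrounding medium matter? In one test, going from the gas phase to the SMD (solvation model based on density) continuum model of acetonitrile at B3LYP-D3(BJ)/def2-SVP, in electronic energy, moves the barrier, counted from the separated molecules, by 0.5 kcal/mol, which counts as about the same. On the far side of the saddle point the calculation has a reaction energy of -49.0 kcal/mol in electronic energy with zero-point energy between the separate, relaxed molecules of the two sides at ωB97M-V/def2-TZVP//B3LYP-D3(BJ)/def2-SVP in the gas phase. That leaves the height of the climb at the reference level, which is a barrier in electronic energy with zero-point energy above the separated molecules at ωB97M-V/def2-TZVP//B3LYP-D3(BJ)/def2-SVP in the gas phase that comes to 13.7 kcal/mol. Against this value, the blind forecast of 8.5 kcal/mol for the barrier in electronic energy with zero-point energy above the separated molecules at ωB97M-V/def2-TZVP//B3LYP-D3(BJ)/def2-SVP in the gas phase was 5.2 kcal/mol too low.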